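Notes to self on this one. The forecaster saw only the structures, the bonds that change, the level, the medium and what was asked; it saw no number of the calculation. Here is the step as drawn: `[cH:2]1[cH:11][cH:7][n:9][n:4][cH:6]1.CS[C:3](C)=[CH2:8]>>CS[C@@:3]1(C)[C@@H:6]2[CH:2]=[CH:11][C@@H:7]([N:9]=[N:4]2)[CH2:8]1`. As drawn, from left to right, this step is a Diels-Alder reaction of an azine with an alkene or allene. Partner A is `[cH:2]1[cH:11][cH:7][n:9][n:4][cH:6]1`, which bears C2, N4, C6, C7, N9 and C11, and partner B is `[CH2:8]=[C:3](C)SC`, which bears C3 and C8.

Reading the drawing: partner A is a six-membered ring of four carbons and two adjacent nitrogens, N9 and N4. C6 is bonded to N4 and C2, and C7 is bonded to N9 and C11. Partner B has a terminal methylene carbon, C8, double-bonded to C3, and C3 carries a methyl group and a methylthio group. Two bonds form: C7-C8 and C6-C3. In the drawn product, N9-N4 rises to a double bond, C2-C11 rises to a double bond, and C8-C3 drops to a single bond. C6 and C7 end up as the bridgeheads of a bicycle with three bridges of two atoms each.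

What could be reasoned from that alone? The forecaster reasoned that the sulfur lone pair of partner B would push electron density toward C8. It reasoned that the nitrogens would make C6 and C7 electron-poor. The forecaster expected the pairing of nucleophilic C8 with electrophilic C7 to be the favourable one. C3 should be the less nucleophilic end of the alkene, and it should become quaternary in the product. From both points the forecaster expected C7-C8 to be the more formed of the two at the transition state and C6-C3 to be still long.

For the barrier, the forecaster thought that the ring of partner A would resist distortion. It thought that a methylthio group would be a moderate donor and that the interaction with the low-lying empty orbital of partner A would be limited. The forecaster guessed a figure for the climb from the complex of the two partners on those two points. The forecaster reasoned that giving up the stabilization of the ring should keep the step from releasing much energy. The forecaster concluded that the transition state should be central.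

Now the calculation. The optimised saddle point has a C7-C8 distance of 1.96 Å at the transition state. The forecast of 2.15 Å for C7-C8 proved 0.19 Å too long. Across the ring the same structure has a C6-C3 distance of 2.33 Å, and the forecast of 2.65 Å for C6-C3 proved 0.32 Å too long. On the product side sit a C7-C8 distance of 1.56 Å at the product end of the path and a C6-C3 distance of 1.58 Å.

For the next question, charges are IAO charges and bond orders are Wiberg bond orders in the IAO basis, at B3LYP-D3(BJ)/def2-SVP. How far have the two new bonds come at the saddle point? The calculation assigns a C7-C8 bond order of 0.53 at the transition state and a C6-C3 bond order of 0.31. C7-C8 stands at 55% of its change in bond order, and C6-C3 stands at 33% of its change in bond order. The two forming bonds have made 44% of their change in bond order on average. The blind forecast that the transition state would be central holds: this is a central transition state. Around them, the saddle point carries an N9-N4 bond order of 1.64 at the transition state, a C2-C11 bond order of 1.61 and a C8-C3 bond order of 1.38.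

Then the electrons. Partner A has taken up 0.14 e of charge at the transition state, and partner B has given up 0.14 e of charge at the transition state.

For the energies, the setting, unless another is named: electronic energy, ωB97M-V/def2-TZVP//B3LYP-D3(BJ)/def2-SVP, the gas phase, with a barrier measured from the complex of the two partners. What do the frontier orbitals of the separate partners look like? The calculation has the HOMO of partner B at -5.8 eV at B3LYP-D3(BJ)/def2-SVP and the LUMO of partner A at -1.6 eV at B3LYP-D3(BJ)/def2-SVP. The gap from the HOMO of partner A to the LUMO of partner B at B3LYP-D3(BJ)/def2-SVP, 6.8 eV, is larger than the gap from the HOMO of partner B to the LUMO of partner A at B3LYP-D3(BJ)/def2-SVP, 4.2 eV.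

What does it cost to bend the partners into their saddle-point shapes, and what comes back? The 28.4 kcal/mol of electronic energy to distort partner A, the 16.4 kcal/mol of electronic energy to distort partner B and the electronic interaction energy of -19.4 kcal/mol between them add up to the barrier of 25.4 kcal/mol in electronic energy above the separated molecules at B3LYP-D3(BJ)/def2-SVP in the gas phase. The second starting point gives a barrier that comes to 33.8 kcal/mol in electronic energy above the complex of the two partners at B3LYP-D3(BJ)/def2-SVP in the gas phase. One caution: in a basis of this size each partner borrows the other's basis functions once the two are close, which lowers the complex and the transition state by a few kcal/mol against the separated molecules (basis-set superposition). The path runs in one stage. The whole step comes with a reaction energy of -2.2 kcal/mol in electronic energy between the minima at the two ends of the path at ωB97M-V/def2-TZVP//B3LYP-D3(BJ)/def2-SVP in the gas phase.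

Now the height of the saddle point: the climb comes out as a barrier that comes to 35.7 kcal/mol in electronic energy above the complex of the two partners at ωB97M-V/def2-TZVP//B3LYP-D3(BJ)/def2-SVP in the gas phase. The blind forecast of 28.0 kcal/mol for the barrier in electronic energy above the complex of the two partners at ωB97M-V/def2-TZVP//B3LYP-D3(BJ)/def2-SVP in the gas phase proved 7.7 kcal/mol too low.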